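The question is how high the barrier of the step drawn here lies, how long the two breaking bonds are at the transition state, and where on the path that state stands.

A forecaster answering blind could see the structures, the bonds that change, the level, the medium and what was asked; it could see no number of the calculation. The step is `COC(=O)c1ccc(-[n:9]2[n:4][n:5][c:3](C)[n:6]2)cc1>>COC(=O)c1ccc([N-:9][N+:6]#[C:3]C)cc1.[N:4]#[N:5]`. The step drawn here, read from left to right, is a loss of dinitrogen from a 2,5-disubstituted tetrazole to a nitrile imine.

The reactant holds a five-membered ring of four nitrogen atoms and one carbon atom. N9 bears the aryl ring with its ester group, and C3 bears the methyl group. N6 lies between N9 and C3 and carries no substituent. N4 and N5 form the opposite side of the ring, with N4 joined to N9 and N5 joined to C3. Two bonds break, C3-N5 and N9-N4. N4 and N5 leave as dinitrogen. N9, N6 and C3 remain as an open chain, drawn with a negative charge on N9, a positive charge on N6 and a triple bond between N6 and C3. The aryl ring stays on N9, and the methyl group stays on C3.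

From these structures the forecaster reasoned that the stabilization of the tetrazole ring would be given up in this step. It reasoned that dinitrogen would form in full only past the transition state. The forecaster concluded that the product side would lie uphill in electronic energy, and it guessed a figure for the barrier. The forecaster expected the ester-bearing aryl ring to ease that cost somewhat by taking up negative charge on N9. Because the product side would lie uphill, the transition state should be displaced toward the product, with both breaking bonds stretched. The forecaster judged N9-N4 the weaker bond and expected it to be the longer of the two at the transition state. It guessed a length for each of them. The forecaster concluded that the transition state would be central.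

Energy is the first thing to settle: energies are given in electronic energy at ωB97M-V/def2-TZVP//B3LYP-D3(BJ)/def2-SVP in the gas phase, unless something else is named, and a barrier is counted from the reactant at its lowest located minimum. Between the two sides of the drawn step the calculation finds a reaction energy of 20.8 kcal/mol in electronic energy between the separate, relaxed molecules of the two sides at ωB97M-V/def2-TZVP//B3LYP-D3(BJ)/def2-SVP in the gas phase. The saddle point itself is the next point to place on the energy scale. On the geometries optimised at B3LYP-D3(BJ)/def2-SVP, the saddle point's and those of the minima on both sides, the barrier in electronic energy above the reactant at its lowest located minimum in the gas phase comes to 37.8 kcal/mol at B3LYP-D3(BJ)/def2-SVP, 46.5 kcal/mol at M06-2X/6-31G(d), 48.6 kcal/mol at ωB97X-D/def2-SVP, 45.6 kcal/mol at ωB97X-D/def2-TZVP and 45.5 kcal/mol at ωB97M-V/def2-TZVP. The blind forecast of 40.0 kcal/mol for the barrier in electronic energy above the reactant at its lowest located minimum at ωB97M-V/def2-TZVP//B3LYP-D3(BJ)/def2-SVP in the gas phase lies 5.5 kcal/mol under the calculated value.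

Placing the molecule in a continuum is a further test of that height: going from the gas phase to a conductor-like polarizable continuum model of acetonitrile at B3LYP-D3(BJ)/def2-SVP, in electronic energy, moves the barrier, counted from the reactant at its lowest located minimum, by 0.4 kcal/mol, which counts as about the same. With the other continuum model, going from the gas phase to the SMD (solvation model based on density) continuum model of acetonitrile at B3LYP-D3(BJ)/def2-SVP, in electronic energy, raises the barrier, counted from the reactant at its lowest located minimum, by 1.2 kcal/mol. For the second solvent, going from the gas phase to a conductor-like polarizable continuum model of toluene at B3LYP-D3(BJ)/def2-SVP, in electronic energy, moves the barrier, counted from the reactant at its lowest located minimum, by 0.3 kcal/mol, which counts as about the same, and going from the gas phase to the SMD (solvation model based on density) continuum model of toluene at B3LYP-D3(BJ)/def2-SVP, in electronic energy, raises the barrier, counted from the reactant at its lowest located minimum, by 1.1 kcal/mol.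

Now the two breaking bonds, which start from a C3-N5 distance of 1.36 Å at the reactant end of the path and an N9-N4 distance of 1.33 Å. Next comes a C3-N5 distance of 1.77 Å at the transition state. The forecast of 2.02 Å for C3-N5 is 0.25 Å longer than the calculated value. For the nitrogen-nitrogen bond the optimised structure has an N9-N4 distance of 2.19 Å. The forecast of 2.15 Å for N9-N4 is 0.04 Å shorter than the calculated value and counts as a hit.

How far each bond has changed is the last question, and the bond orders are of Wiberg's kind, in the IAO basis and the charges are IAO charges, at B3LYP-D3(BJ)/def2-SVP. The breaking bonds come to C3-N5 with a bond order of 0.54 at the transition state and N9-N4 with a bond order of 0.30. Beside them stand C3-N6 with a bond order of 1.91 and N4-N5 with a bond order of 2.52. C3-N5 has made 59% of its change in bond order, and N9-N4 has made 76% of its change in bond order. As for the course of the change, along the path the bonds change in one stage, and along the path N9-N4 changes before C3-N5. The calculation assigns a synchronicity of 0.88 at the transition state. For the pair, on average the two breaking bonds stand at 68% of their change in bond order at the transition state. The blind forecast that the transition state would be central does not hold: the transition state is late.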